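Start with the drawing and trust nothing else yet: `Br[C:1]([CH:7]=[CH2:9])=[CH2:3].COC[C:5](C)=[S:2]>>COC[C@@:5]1(C)[CH2:3][C:1](Br)=[CH:7][CH2:9][S:2]1`. In `[CH2:9]=[CH:7][C:1](=[CH2:3])Br` the bromine sits on C1, which is bonded to the methylene end C3 and to C7, and C7 in turn carries the other methylene end, C9. In `COC[C:5](C)=[S:2]` the carbon C5 carries a methyl group and a methoxymethyl group and is double-bonded to S2. As drawn, from left to right, this step is a hetero-Diels-Alder reaction of a diene with a thiocarbonyl compound. The new bonds are C3-C5 and C9-S2. C1-C7 rises to a double bond, and C3-C1, C7-C9 and C5-S2 each drop to a single bond. The product `COC[C@@:5]1(C)[CH2:3][C:1](Br)=[CH:7][CH2:9][S:2]1` holds a ring of six atoms, with the bromine still on C1. The transition state is endo, with methoxymethyl as the reference group.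

How high is the barrier of this step? A sceptic has to ask what the word means before accepting a number: counted from where, in what kind of energy, by which method, in which medium? Unless something else is named, barriers are counted from the separated molecules and given in electronic energy, in the gas phase, at ωB97M-V/def2-TZVP//B3LYP-D3(BJ)/def2-SVP. On those terms the calculation gives a 9.9 kcal/mol barrier in electronic energy above the separated molecules at ωB97M-V/def2-TZVP//B3LYP-D3(BJ)/def2-SVP in the gas phase.

From where else can the count start? The two partners also form a complex, a minimum at the reactant end of the path and a starting point of its own. From that complex the climb comes out as a 13.4 kcal/mol barrier in electronic energy above the complex of the two partners at ωB97M-V/def2-TZVP//B3LYP-D3(BJ)/def2-SVP in the gas phase. What separates the two zeros at the method of the geometry itself? Counted from the complex of the two partners the barrier in electronic energy at B3LYP-D3(BJ)/def2-SVP in the gas phase is 5.8 kcal/mol higher than counted from the separated molecules. Keep basis-set superposition in mind: with a double-zeta basis, partners that sit close use each other's basis functions, so the complex and the saddle point both come out a few kcal/mol too low relative to the separated molecules.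

What remains of the number when the structures stay fixed and only the method changes? One set of structures, the saddle point and the minima on both sides as optimised at B3LYP-D3(BJ)/def2-SVP, gives a barrier in electronic energy above the separated molecules in the gas phase of 2.6 kcal/mol at B3LYP-D3(BJ)/def2-SVP, 14.8 kcal/mol at B3LYP/6-31G(d), 6.8 kcal/mol at B3LYP-D3(BJ)/def2-TZVP, 9.0 kcal/mol at M06-2X/def2-TZVP and 9.9 kcal/mol at ωB97M-V/def2-TZVP. How large is each shift against the method of the geometry? With B3LYP-D3(BJ)/def2-SVP as the reference, B3LYP/6-31G(d)//B3LYP-D3(BJ)/def2-SVP gives a barrier, counted from the separated molecules, that is 12.2 kcal/mol higher, in electronic energy in the gas phase. Next, with B3LYP-D3(BJ)/def2-SVP as the reference, B3LYP-D3(BJ)/def2-TZVP//B3LYP-D3(BJ)/def2-SVP gives a barrier, counted from the separated molecules, that is 4.2 kcal/mol higher, in electronic energy in the gas phase. Likewise, with B3LYP-D3(BJ)/def2-SVP as the reference, M06-2X/def2-TZVP//B3LYP-D3(BJ)/def2-SVP gives a barrier, counted from the separated molecules, that is 6.4 kcal/mol higher, in electronic energy in the gas phase.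

Does a continuum around the molecules move the number as well? For the polar medium, going from the gas phase to a conductor-like polarizable continuum model of acetonitrile at B3LYP-D3(BJ)/def2-SVP, in electronic energy, raises the barrier, counted from the separated molecules, by 1.2 kcal/mol, and going from the gas phase to the SMD (solvation model based on density) continuum model of acetonitrile at B3LYP-D3(BJ)/def2-SVP, in electronic energy, raises the barrier, counted from the separated molecules, by 1.4 kcal/mol. For the other medium, going from the gas phase to a conductor-like polarizable continuum model of toluene at B3LYP-D3(BJ)/def2-SVP, in electronic energy, moves the barrier, counted from the separated molecules, by 0.6 kcal/mol: the two values count as about the same, and going from the gas phase to the SMD (solvation model based on density) continuum model of toluene at B3LYP-D3(BJ)/def2-SVP, in electronic energy, raises the barrier, counted from the separated molecules, by 1.2 kcal/mol.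

Where does the step lead once the ring has closed? The step has a reaction energy of -34.1 kcal/mol in electronic energy between the minima at the two ends of the path at B3LYP-D3(BJ)/def2-SVP in the gas phase. The path shows a reaction energy of -37.9 kcal/mol in electronic energy between the minima at the two ends of the path at ωB97M-V/def2-TZVP//B3LYP-D3(BJ)/def2-SVP in the gas phase.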